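`COC/[CH:7]=[CH:2]/[CH:3]=[CH:1]/CCC[CH:4]=[CH2:8]`

The case begins with the substituents on the reacting carbons. In the open-chain reactant, C7 carries a methoxymethyl group and stands at one end of a pair of conjugated double bonds, C2-C7 and C1-C3. C1, at the other end of that pair, bears a tether of three methylene groups that leads to C4, and C4 is doubly bonded to the terminal methylene carbon C8. As drawn, the step is `COC/[CH:7]=[CH:2]/[CH:3]=[CH:1]/CCC[CH:4]=[CH2:8]>>COC[C@@H:7]1[CH2:8][C@H:4]2CCC[C@@H:1]2[CH:3]=[CH:2]1`.

The step drawn here, read from left to right, is an intramolecular Diels-Alder reaction.

Two bonds form, C1-C4 and C7-C8. C3-C2 rises to a double bond, while C1-C3, C2-C7 and C4-C8 each drop to a single bond. The drawn product holds a six-membered ring fused to a five-membered ring, and the methoxymethyl group stands on the six-membered ring. At the saddle point the two rings meet at a reacting carbon-carbon bond, and the ring fusion is trans.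

The saddle point and the minima on both sides were optimised at B3LYP-D3(BJ)/def2-SVP, and every other level discussed here is a single point on those geometries. How high is the barrier of this step? How far does that number differ from level to level, and in which direction? What becomes of the reaction energy across the same levels?

The setting, unless another is named: electronic energy, B3LYP-D3(BJ)/def2-SVP, the gas phase, with a barrier measured from the reactant at its lowest located minimum.

First comes the change of basis set alone: set against B3LYP-D3(BJ)/def2-SVP, B3LYP-D3(BJ)/def2-TZVP//B3LYP-D3(BJ)/def2-SVP raises the barrier, counted from the reactant at its lowest located minimum, by 2.3 kcal/mol; both barriers are in electronic energy in the gas phase. Next comes the level that differs in both functional and basis set: set against B3LYP-D3(BJ)/def2-SVP, M06-2X/6-31G(d)//B3LYP-D3(BJ)/def2-SVP raises the barrier, counted from the reactant at its lowest located minimum, by 1.4 kcal/mol; both barriers are in electronic energy in the gas phase.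

For the barriers themselves, the barrier in electronic energy above the reactant at its lowest located minimum in the gas phase, always with the saddle point and the minima on both sides as optimised at B3LYP-D3(BJ)/def2-SVP, comes to 24.7 kcal/mol at B3LYP-D3(BJ)/def2-SVP, 27.0 kcal/mol at B3LYP-D3(BJ)/def2-TZVP and 26.1 kcal/mol at M06-2X/6-31G(d).

On the product side, the calculation arrives at a reaction energy that comes to -30.6 kcal/mol between the reactant and the product, each at its lowest located minimum, in electronic energy at B3LYP-D3(BJ)/def2-SVP in the gas phase. Next comes a reaction energy that comes to -24.7 kcal/mol between the reactant and the product, each at its lowest located minimum, in electronic energy at B3LYP-D3(BJ)/def2-TZVP//B3LYP-D3(BJ)/def2-SVP in the gas phase. Last comes a reaction energy that comes to -36.6 kcal/mol between the reactant and the product, each at its lowest located minimum, in electronic energy at M06-2X/6-31G(d)//B3LYP-D3(BJ)/def2-SVP in the gas phase. Outside that comparison, ωB97M-V/def2-TZVP, which benchmarks usually find more accurate, gives this step a barrier of 28.9 kcal/mol and a reaction energy of -34.5 kcal/mol on the same geometries.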